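`C[C:6]1=[C:3](C=O)[C:2](=[O:4])[C:8](=[O:1])[O:5]1>>C[C:6]([C:3](C=O)=[C:2]=[O:4])=[O:5].[C-:8]#[O+:1]`

`C[C:6]1=[C:3](C(F)(F)F)[C:2](=[O:4])[C:8](=[O:1])[O:5]1>>C[C:6]([C:3](C(F)(F)F)=[C:2]=[O:4])=[O:5].[C-:8]#[O+:1]`

Each of the two reactions drawn here, read from left to right, is a loss of carbon monoxide from a furan-2,3-dione to an alpha-oxoketene.

The two structures differ at one position: C3 bears a formyl group in the formyl member and a trifluoromethyl group in the trifluoromethyl member. Each reactant holds a five-membered ring of four carbons and one oxygen. Around the ring the atoms run O5, C6, C3, C2, C8 and back to O5. C6 carries a methyl group and is double-bonded to C3, C2 is a carbonyl carbon with O4, and C8 is a carbonyl carbon with O1. Two bonds break in both reactions, O5-C8 and C8-C2, and no bond forms. Both broken bonds end at C8, so C8 departs with O1 as carbon monoxide. In the opened chain, O5-C6 rises to a double bond, C3-C6 drops to a single bond, and C2-C3 rises to a double bond; in the departing carbon monoxide, C8-O1 rises to a triple bond. The varied group stands on C3, an atom at which no bond breaks; C3 is next to C2, one end of the breaking C8-C2 bond. Besides carbon monoxide, each member gives an open-chain ketene: C2 and O4 make up the ketene end on C3, and C6 with O5 becomes an acetyl group on the same atom, beside the formyl or trifluoromethyl group.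

Gaps of 1.0 kcal/mol or less are left uncalled; either member's barrier starts from the reactant at its lowest located minimum; the energies at both levels rest on the geometries optimised at B3LYP-D3(BJ)/def2-SVP; every barrier below is an electronic energy in the gas phase. The formyl member's barrier stands at 26.0 kcal/mol and the trifluoromethyl member's at 28.3 kcal/mol at M06-2X/def2-TZVP, a gap of 2.3 kcal/mol with the formyl member as the lower. At ωB97M-V/def2-TZVP the calculation gives 25.8 kcal/mol for the formyl member and 27.7 kcal/mol for the trifluoromethyl member; the formyl member's is the lower by 1.9 kcal/mol. With the change of level the formyl member's barrier moves by -0.2 kcal/mol and the trifluoromethyl member's by -0.6 kcal/mol; the gap between the two, counted as the trifluoromethyl member's barrier less the formyl member's, changes from +2.3 kcal/mol to +1.9 kcal/mol, by 0.4 kcal/mol. Over 345 counted pairs, made of 238 reactions of this class, a barrier's move has a median size of 1.2 kcal/mol, a gap's move one of 0.2 kcal/mol, and eight of ten gaps move by no more than 0.6 kcal/mol; the order that is called at M06-2X/def2-TZVP, in 196 pairs, stands at ωB97M-V/def2-TZVP in 186, is turned round in none and is too close to call in 10; the count holds this pair too. As for a further pair of this class, what the gap is at M06-2X/def2-TZVP serves as the estimate at ωB97M-V/def2-TZVP, and 0.6 kcal/mol is what eight of ten keep within; against a gap's 0.2 kcal/mol, a barrier's own median move is 1.2 kcal/mol: twice as much or more; what is counted is how the change of level carries through a pair, not the error of either level. With 0.4 kcal/mol, the move of this pair's gap lies within the 0.6 kcal/mol that eight of ten keep; the pair's order holds: the formyl member has the lower barrier at M06-2X/def2-TZVP and at ωB97M-V/def2-TZVP.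

How often such an estimate holds was counted on some computed cases of the class; for further cases it may hold less often.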